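In `COC(OC)[C:2]#[CH:8].C[S:4][OH:5]>>COC(OC)[C:2](=[CH2:8])[S@@:4](C)=[O:5]`, the internal alkyne carbon C2 bears a carbon with two methoxy groups, and the terminal carbon C8 bears one hydrogen. On the other partner, S4 carries a methyl group and O5, and O5 carries H5. Two bonds form, C2-S4 and C8-H5, and one breaks, O5-H5. H5 passes from oxygen to the terminal carbon, and sulfur attaches to the internal carbon of the same triple bond. The step drawn here, read from left to right, is a syn addition of a sulfenic acid to an alkyne over five centres, giving the vinyl sulfoxide.

How high is the saddle point of this step? From which starting point is that height counted, and how does the figure move when the same geometries are taken to other levels of theory? From here on, unless the sentence names something else, read every energy as electronic energy at ωB97M-V/def2-TZVP on geometries from B3LYP-D3(BJ)/def2-SVP in the gas phase and every barrier as measured from the separated molecules. The addition has an 8.8 kcal/mol barrier in electronic energy above the separated molecules at ωB97M-V/def2-TZVP//B3LYP-D3(BJ)/def2-SVP in the gas phase.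

The two molecules also form a complex at the reactant end of the path, and this minimum is a starting point of its own. The same saddle point has a 16.1 kcal/mol barrier in electronic energy above the complex of the two partners at ωB97M-V/def2-TZVP//B3LYP-D3(BJ)/def2-SVP in the gas phase. For the level that optimised the structures, counted from the complex of the two partners the barrier in electronic energy at B3LYP-D3(BJ)/def2-SVP in the gas phase is 10.4 kcal/mol higher than counted from the separated molecules. The depth of the complex is no sharp number here: in a double-zeta basis close partners borrow each other's basis functions, and that lowers both the complex and the transition state by a few kcal/mol against the separated molecules.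

How far does the level of theory move the barrier while the structures stay the same? One set of structures, the saddle point and the minima on both sides as optimised at B3LYP-D3(BJ)/def2-SVP, gives a barrier in electronic energy above the separated molecules in the gas phase of 2.2 kcal/mol at B3LYP-D3(BJ)/def2-SVP, 5.5 kcal/mol at B3LYP-D3(BJ)/def2-TZVP, 9.1 kcal/mol at M06-2X/def2-TZVP, 9.8 kcal/mol at ωB97X-D/def2-TZVP and 8.8 kcal/mol at ωB97M-V/def2-TZVP. Each of the three other levels can then be set beside the level of the geometry. For the first of them, with B3LYP-D3(BJ)/def2-SVP as the reference, B3LYP-D3(BJ)/def2-TZVP//B3LYP-D3(BJ)/def2-SVP gives a barrier, counted from the separated molecules, that is 3.3 kcal/mol higher, in electronic energy in the gas phase. For the second, with B3LYP-D3(BJ)/def2-SVP as the reference, M06-2X/def2-TZVP//B3LYP-D3(BJ)/def2-SVP gives a barrier, counted from the separated molecules, that is 6.9 kcal/mol higher, in electronic energy in the gas phase. For the third, with B3LYP-D3(BJ)/def2-SVP as the reference, ωB97X-D/def2-TZVP//B3LYP-D3(BJ)/def2-SVP gives a barrier, counted from the separated molecules, that is 7.6 kcal/mol higher, in electronic energy in the gas phase.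

Where does the step lead? In `[CH2:8]=[C:2](C(OC)OC)[S@@:4](C)=[O:5]`, C2 carries S4 and the carbon with the two methoxy groups, C8 is a methylene end that holds the former H5, and sulfur keeps its methyl group and its oxygen. The path closes with a reaction energy of -21.1 kcal/mol in electronic energy between the minima at the two ends of the path at B3LYP-D3(BJ)/def2-SVP in the gas phase. The step shows a reaction energy of -27.5 kcal/mol in electronic energy between the minima at the two ends of the path at ωB97M-V/def2-TZVP//B3LYP-D3(BJ)/def2-SVP in the gas phase.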